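In `[CH2:2]=[O+:4][O-:7].Clc1cccc([CH:5]=[CH2:8])c1>>Clc1cccc([C@@H:5]2[CH2:2][O:4][O:7][CH2:8]2)c1` the bonds to be made are C2-C5 and O7-C8; no bond is lost outright, and C2-O4 and C5-C8 each drop to a single bond. The step drawn here, read from left to right, is a 1,3-dipolar cycloaddition of a carbonyl oxide to an alkene.

On the left stands the parent carbonyl oxide, a chain of one carbon and two oxygens. C2 is its methylene carbon, doubly bonded to O4, which bears the formal positive charge, and O7 is the terminal oxygen, which bears the formal negative charge. Beside it stands a styrene with a chlorine on the benzene ring, meta to the vinyl group. The double bond of that group joins C5, which carries the aryl ring and one hydrogen, to C8, the methylene end. On the right stands a single neutral molecule, a cyclic peroxide: a saturated five-membered ring of three carbons and two adjacent oxygens, with the chlorophenyl group as its one substituent. The formal charges of O4 and O7 are gone on this side. C2 and C8 each carry two hydrogens, and C5 is drawn with a stereo mark but is not a stereocentre, since only the labels tell its two ring arms apart.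

Each reaction energy is taken between the separate, relaxed molecules of the two sides; only the level of the energy changes: the geometries are those of B3LYP-D3(BJ)/def2-SVP; the energies are electronic, in the gas phase. From B3LYP/def2-SVP to B3LYP-D3(BJ)/def2-SVP this step's reaction energy goes from -59.8 kcal/mol to -64.7 kcal/mol, a shift of -4.9 kcal/mol. Over 241 counted steps of this class, the shift has a median of -5.2 kcal/mol, eight of ten from -6.5 kcal/mol to -4.5 kcal/mol; this step is among those counted and lies inside that span. Given a further step of the class, the class's rule gives its reaction energy at B3LYP-D3(BJ)/def2-SVP as the one at B3LYP/def2-SVP less 5.2 kcal/mol, give or take 1.3 kcal/mol (how far the span above reaches from its median); such a margin covers the move from one level to the other and says nothing of the error left at the second. Worked on this step, -59.8 kcal/mol less 5.2 kcal/mol makes -65.0 kcal/mol; the calculation at B3LYP-D3(BJ)/def2-SVP has -64.7 kcal/mol, a gap of 0.3 kcal/mol, inside the margin.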